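Ester groups sit on both of the carbons that react in `COC(=O)[C:5]#[N+:1][N-:6]C.COC(=O)[C:2]#[N:8]>>COC(=O)[c:5]1[n:1][n:6](C)[c:2](C(=O)OC)[n:8]1`, and a methyl group sits on N6, the reacting nitrogen of the first molecule. As drawn, from left to right, this step is a 1,3-dipolar cycloaddition of a nitrile imine to a nitrile.

The nitrile imine `C[N-:6][N+:1]#[C:5]C(=O)OC` is drawn as an open chain. C5 bears a methyl ester group and is joined by a triple bond to N1, which carries the formal positive charge. N1 is joined by a single bond to N6, which carries the formal negative charge and bears the methyl group. The nitrile `COC(=O)[C:2]#[N:8]` is neutral. Its C2 bears the second methyl ester group and is joined by a triple bond to N8, a terminal nitrogen with no substituent.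

Two bonds form between the two molecules, and no bond breaks. C5-N8 joins the carbon end of the nitrile imine to the nitrogen of the nitrile. N6-C2 joins the nitrogen end of the nitrile imine to the carbon of the nitrile. In the same step, C5-N1 drops to a double bond and N8-C2 drops to a double bond, with the ring written in alternating bonds. N1 takes on no new partner and stays between C5 and N6.

The product `COC(=O)[c:5]1[n:8][c:2](C(=O)OC)[n:6](C)[n:1]1` is a neutral five-membered ring of two carbons and three nitrogens. Its two ester-bearing carbons, C5 and C2, have N8 between them, and the methyl-bearing N6 stands next to C2.

The geometries come from B3LYP-D3(BJ)/def2-SVP; the barriers, electronic energies in the gas phase, count from the separated molecules. +3.3 kcal/mol: by so much this step's barrier moves from B3LYP-D3(BJ)/def2-SVP, 2.0 kcal/mol, to B3LYP-D3(BJ)/def2-TZVP, 5.3 kcal/mol. Its class, 32 steps computed alike, has a median of +3.3 kcal/mol for that change, with eight of ten from +2.6 kcal/mol to +4.2 kcal/mol: this step lies inside that span. For a next step of this class computed alike: add the class's median to the barrier at B3LYP-D3(BJ)/def2-SVP and allow for 0.9 kcal/mol: in eight of ten or more of these steps the sum lay that near the barrier at B3LYP-D3(BJ)/def2-TZVP. For this step too the sum came within the allowance: 5.3 kcal/mol, 0.0 kcal/mol from its barrier at B3LYP-D3(BJ)/def2-TZVP; without the median added the miss is 3.3 kcal/mol; this step is one of the 32 steps counted.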